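Let me read the drawing. `COC[N:8]=[N+:9]=[N-:1].C[C:3]#[C:4]C(F)F>>COC[n:8]1[n:9][n:1][c:4](C(F)F)[c:3]1C` is the difluoromethyl member, and I take it as my template. On one side stands the azide `COC[N:8]=[N+:9]=[N-:1]`. Its three nitrogens sit in a row: N8 carries a methylene that bears a methoxy group, N9 in the middle carries the formal plus charge, and N1 at the end carries the formal minus charge. On the other side stands the alkyne `C[C:3]#[C:4]C(F)F`. C3 carries a methyl group. C4 carries the group that varies, here a carbon with two fluorine atoms and one hydrogen.

Now the bonds. Two bonds form: N8-C3 and N1-C4. That closes the ring of `COC[n:8]1[n:9][n:1][c:4](C(F)F)[c:3]1C`, and I count five atoms in it: N8, N9, N1, C4, C3. The product as drawn has the methyl group on C3 beside N8 and the varied group on C4 beside N1.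

All four members share this azide and the methyl group on C3. Only the group on C4 changes, and it sits directly on a reacting atom. In the 3-furyl member the alkyne is `CC#Cc1ccoc1`. In the oxazol-2-yl member it is `CC#Cc1ncco1`. In the 2-furyl member it is `CC#Cc1ccco1`.

I sort them. The difluoromethyl member stands alone: its group is an open one, joined to C4 through a saturated carbon. The other three carry a ring of five atoms on C4, each ring with an oxygen in it. In the 2-furyl member C4 is joined to the ring carbon next to the oxygen. In the 3-furyl member it is joined to a ring carbon one atom removed from the oxygen. In the oxazol-2-yl member it is joined to the ring carbon between the ring nitrogen and the ring oxygen.

What would a forecaster make of this? The forecaster reasoned that a group that withdraws electrons from C4 and conjugates with the alkyne would help most. It reasoned that the oxazol-2-yl ring would act much like a carbonyl-type acceptor, and that this member would stand lowest. The forecaster expected that the difluoromethyl group would withdraw strongly through the bonds but offer no conjugation, and that it would come next. The forecaster thought that the two furyl rings would donate electrons and would raise the acceptor level of the alkyne. It judged that the stronger conjugation of the 2-furyl ring would stabilise the transition state, and that the 2-furyl member would stand narrowly below the 3-furyl member.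

Now I want energies. The level is ωB97M-V/def2-TZVP//B3LYP-D3(BJ)/def2-SVP in the gas phase, the energies are given in electronic energy and a barrier is counted from the complex of the two partners, unless something else is named. Next, the four barriers. The blind forecast that the barriers would rise in the order the oxazol-2-yl member, the difluoromethyl member, the 2-furyl member and the 3-furyl member does not hold: in rising order of the barrier in electronic energy above the complex of the two partners at ωB97M-V/def2-TZVP//B3LYP-D3(BJ)/def2-SVP in the gas phase: the difluoromethyl member, 23.2 kcal/mol; the oxazol-2-yl member, 24.5 kcal/mol, and the 2-furyl member, 24.6 kcal/mol, about the same; the 3-furyl member, 26.0 kcal/mol. I note the spread: it comes to a range of 2.8 kcal/mol between the lowest and the highest value of the barrier in electronic energy above the complex of the two partners at ωB97M-V/def2-TZVP//B3LYP-D3(BJ)/def2-SVP in the gas phase in the series. Beside it I set a range of 2.7 kcal/mol between the lowest and the highest value of the barrier in electronic energy above the complex of the two partners at B3LYP-D3(BJ)/def2-SVP in the gas phase in the series.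

I ask what moves along with these barriers, one quantity at a time. I begin with the overall energy of the step. In rising order of the reaction energy in electronic energy between the minima at the two ends of the path at ωB97M-V/def2-TZVP//B3LYP-D3(BJ)/def2-SVP in the gas phase: the difluoromethyl member, -70.4 kcal/mol, and the oxazol-2-yl member, -70.1 kcal/mol, about the same; the 2-furyl member, -67.0 kcal/mol; the 3-furyl member, -65.1 kcal/mol. Does the reaction energy go along with the barrier here?

Among the four members, in every pair that differs in both, the lower barrier in electronic energy above the complex of the two partners at ωB97M-V/def2-TZVP//B3LYP-D3(BJ)/def2-SVP in the gas phase goes with the lower reaction energy between the minima at the two ends of the path; in one further pair the barrier differs though the reaction energy does not.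

Now I turn to the transition state itself. By bond order is meant the Wiberg bond order in the IAO basis, by charge the IAO charge, at B3LYP-D3(BJ)/def2-SVP. The transition state is early in all four members. I take the difluoromethyl member and check the two new bonds. N8-C3 stands at 21% of its change in bond order at the transition state of the difluoromethyl member, and N1-C4 stands at 22% of its change in bond order. At the transition state of the difluoromethyl member, N1-C4 and N8-C3 are about equally far along. The oxazol-2-yl member is my second check. N8-C3 stands at 21% of its change in bond order at the transition state of the oxazol-2-yl member, and N1-C4 stands at 21% of its change in bond order. N8-C3 and N1-C4 are about equally far along at the transition state of the oxazol-2-yl member.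

Then I measure N1-C4 in each member. I find an N1-C4 distance of 2.16 Å at the transition state of the difluoromethyl member and an N1-C4 distance of 2.19 Å at the transition state of the 3-furyl member. Beside them stand an N1-C4 distance of 2.21 Å at the transition state of the 2-furyl member and an N1-C4 distance of 2.23 Å at the transition state of the oxazol-2-yl member.

Now the charges. C3 carries the methyl group in every member, and I read that atom next. In rising order of the charge on C3 at the transition state: the 3-furyl member, -0.02 e, and the 2-furyl member, 0.00 e, about the same; the difluoromethyl member, 0.03 e, and the oxazol-2-yl member, 0.03 e, about the same. Does the charge on C3 go along with the barrier?

Among the four members, in every pair that differs in both, the lower barrier in electronic energy above the complex of the two partners at ωB97M-V/def2-TZVP//B3LYP-D3(BJ)/def2-SVP in the gas phase goes with the more positive charge on C3 at the transition state; in two further pairs the barrier differs though that charge does not.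

I move across the triple bond to C4, the atom that bears the varied group. I read C4 with a charge of -0.12 e at the transition state of the difluoromethyl member and C4 with a charge of -0.11 e at the transition state of the oxazol-2-yl member. Then come C4 with a charge of -0.09 e at the transition state of the 2-furyl member and C4 with a charge of -0.07 e at the transition state of the 3-furyl member. Does the charge on C4 go along with the barrier?

Among the four members, in every pair that differs in both, the lower barrier in electronic energy above the complex of the two partners at ωB97M-V/def2-TZVP//B3LYP-D3(BJ)/def2-SVP in the gas phase goes with the more negative charge on C4 at the transition state; in two further pairs the barrier differs though that charge does not.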